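`COC(C)(C)[C:5]#[CH:1].C[BH:7]C`

How far along its path does the saddle point of this step lie, and does the step go with its class?

Start with what the drawing shows at the reacting atoms. The alkyne has a terminal carbon, C1, which carries one hydrogen and the triple bond to C5. C5 carries no hydrogen. Its other neighbour is a saturated carbon bearing two methyl groups and a methoxy group. The oxygen of that methoxy group is bonded to neither alkyne carbon, and the saturated carbon stands between it and C5. The partner is dimethylborane, in which B7 bears two methyl groups and the hydrogen H7, and these three are all the neighbours that boron has. As drawn, the step runs `COC(C)(C)[C:5]#[CH:1].C[BH:7]C>>COC(C)(C)[C:5](=[CH2:1])[B:7](C)C`. As drawn, from left to right, this step is a hydroboration of an alkyne by a free monomeric borane, boron and hydrogen adding to one side over four centres.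

Now read the labels across the arrow. Two bonds form and one breaks. C5-B7 forms, which places boron on the internal alkyne carbon, the one that carries the saturated neighbour. C1-H7 forms at the terminal carbon. B7-H7 breaks, so the hydrogen that sat on boron ends up on C1. C5-C1 is drawn triple in the alkyne and double in the product. The arrow joins the two reactants directly to one product, and all of these changes belong to the same step.

Look next at what the product carries at those atoms. C1 is now a methylene end, holding the former H7 and the hydrogen it had in the alkyne. C5 holds the double bond to C1, the boron and the saturated carbon, and it still has no hydrogen. B7 has lost H7 and has kept both of its methyl groups, which gives it three carbon neighbours: C5 and the two methyl carbons. The saturated carbon keeps its two methyl groups and its methoxy group, and no bond within these groups changes in the drawing. Four atoms therefore carry all the drawn bond changes: C1, C5, B7 and H7.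

Counted from the complex of the two partners, the energies are electronic, at B3LYP-D3(BJ)/def2-SVP in the gas phase; how far a bond has come is measured by the share made of its change in Wiberg bond order from end to end of the path. The step has a barrier of 6.2 kcal/mol and a reaction energy of -46.4 kcal/mol. At the saddle point C5-B7 measures 1.96 Å (bond order 0.40), C1-H7 measures 2.01 Å (bond order 0.06) and B7-H7 measures 1.23 Å (bond order 0.84). 19%: so far, on the mean, the three forming and breaking bonds have come at the saddle point; over 92 steps of the class, computed alike, the median is 28%, and the middle eight tenths run from 21% to 34%: this step lies under the lower end of that span. Up to a reaction energy of -48.9 kcal/mol, their median, these steps make up the more downhill half, with saddle points at a median of 26%; the other half at 29%: 3 points apart, the more downhill half the less far along, but step by step the tie is weak (a correlation of +0.27 between reaction energy and progress; under +0.50): in this class the two halves do not part clearly; this step is of the less downhill half. Three classes, computed alike and ordered by their median reaction energies, each with that median and, behind it, the median of how far the bonds have come at its saddle points: this step's own class, 92 steps: -48.9 kcal/mol, 28%; 109 steps of the kind a transfer of two hydrogens from formic acid to an imine, drawn as one step: -19.2 kcal/mol, 49%; 113 steps of the kind a loss of dihydrogen from a cyclohexa-1,4-diene to an arene: -2.4 kcal/mol, 48%. In this step's class the bonds have come within 7 points of the class's median in eight of ten or more of the steps: so much to allow for on a next step of the class.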